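In `CC(=O)[CH:4]=[N+:8]=[N-:2].COC[C:1](C)=[S:9]>>COC[C@@:1]1(C)[N:2]=[N:8][C@@H:4](C(C)=O)[S:9]1`, two bonds have to be made, C4-S9 and N2-C1, and none has to be broken outright: C4-N8 drops to a single bond, and S9-C1 drops to a single bond. The step drawn here, read from left to right, is a 1,3-dipolar cycloaddition of a diazo compound to a thiocarbonyl group. The diazo compound `CC(=O)[CH:4]=[N+:8]=[N-:2]` is a chain of three atoms, C4, N8 and N2, drawn with a formal positive charge on the central N8 and a formal negative charge on the terminal N2. C4 carries one hydrogen and an acetyl group, attached through its carbonyl carbon. The thiocarbonyl partner `COC[C:1](C)=[S:9]` has C1 double-bonded to S9, and C1 also carries a methyl group and a methoxymethyl group. The product `COC[C@@:1]1(C)[N:2]=[N:8][C@@H:4](C(C)=O)[S:9]1` contains a new five-membered ring of C1, N2, N8, C4 and S9, and it is drawn with no formal charges. C1 now bears S9, N2 and its two groups, while C4 bears S9, N8, the hydrogen and the acetyl group; both carbons are drawn as stereocentres. Gas phase, electronic energies, barriers from the separated molecules; the geometries come from B3LYP-D3(BJ)/def2-SVP. This step's barrier is 12.4 kcal/mol at B3LYP/def2-SVP and 2.4 kcal/mol at B3LYP-D3(BJ)/def2-SVP: it moves by -10.0 kcal/mol. For that change the class's median is -8.4 kcal/mol over 41 steps computed alike; eight of ten lie between -9.2 kcal/mol and -6.5 kcal/mol; this step lies under the lower end of that span. The barrier at B3LYP/def2-SVP with the class's median added came within 1.9 kcal/mol of the barrier at B3LYP-D3(BJ)/def2-SVP in eight of ten or more of these steps: allow for as much on a next step of the class. Taken as it is, this step's barrier at B3LYP/def2-SVP misses the one at B3LYP-D3(BJ)/def2-SVP by 10.0 kcal/mol; with the median added it reads 4.0 kcal/mol and misses by 1.6 kcal/mol: within the allowance; that allowance is the span's longer side from the median: a step can lie beyond the end nearer the median and within the allowance. This step is one of the 41 steps counted.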